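Read from the left side of `CC[C:4](=[O:1])/[C:2](c1ncco1)=[C:6](/C)[O:7][C:8](C)=O>>CC/[C:4]([O:1][C:8](C)=O)=[C:2](\c1ncco1)[C:6](C)=[O:7]`, the reactant is built around C2, which bears three groups: the ketone carbon C4, an oxazole ring, and C6, to which C2 is joined by a double bond. As drawn, from left to right, this step is a 1,5-shift of an acyl group between the two oxygens of an enol ester of a 1,3-dicarbonyl compound.

The ketone carbon C4 carries an ethyl group and the carbonyl oxygen O1. C6 carries a methyl group and O7, and O7 in turn carries the acetyl carbon C8, whose own substituents are a methyl group and a carbonyl oxygen that no bond change touches. The oxazole is a five-membered ring with one oxygen and one nitrogen, attached through the ring carbon that stands between those two heteroatoms. As drawn, C4 and O7 stand on the same side of the C2-C6 double bond, and the methyl group on C6 stands opposite C4. Along the chain O1, C4, C2, C6, O7 the two oxygens are separated by three carbons, and of these two oxygens C8 is bonded to O7 alone.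

Two of the bonds that change involve C8: O7-C8 breaks, and the new bond O1-C8 forms. The other four lie along the chain: C4-C2 rises to a double bond, C2-C6 drops to a single bond, C6-O7 rises to a double bond, and O1-C4 drops to a single bond. The product is an enol ester at C4, where the acetyl group now stands on O1, and a methyl ketone at C6, with O7 as its carbonyl oxygen. In it, O1 and C6 stand on the same side of the new double bond, with the ethyl group and the oxazole ring on the other.

Both barriers count from the reactant at its lowest located minimum, at B3LYP-D3(BJ)/def2-SVP, with geometries and harmonic frequencies of that level, as an ideal gas at 298.15 K and 1 atm; in this class one molecule passes through the saddle point. From electronic to Gibbs free energy a barrier adds three changes: zero-point energy, thermal enthalpy, and entropy times minus the temperature. A correction of +1.6 kcal/mol leads from 10.8 kcal/mol in electronic energy to 12.4 kcal/mol in free energy. By itself the entropy term is +2.3 kcal/mol: on one molecule's way to the saddle point, translation and nearly all rotation stay as they were. 213 reactions of the class are counted: their median correction is +0.7 kcal/mol, and four of five run from -0.2 kcal/mol to +1.6 kcal/mol; here it lies at the upper end of that range. Adding 0.7 kcal/mol to the electronic barrier of each of these reactions gave the one in free energy to within 0.9 kcal/mol in at least four cases in five: the margin to keep. Here: 11.5 kcal/mol by the sum, 12.4 kcal/mol by the calculation: 0.9 kcal/mol apart, inside the margin.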